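`C[CH:6]=[C:2]=O.FC=[C:3]=[O:9]`

On C6 of the methylketene `C[CH:6]=[C:2]=O` sit a methyl group and one hydrogen, and a double bond joins C6 to C2, the central carbon of the ketene unit, which carries the carbonyl oxygen and no substituent. In the fluoroketene `FC=[C:3]=[O:9]`, C3 is the corresponding central carbon and O9 is its oxygen. C3 likewise carries no substituent of its own, and next to it, joined by a double bond, stands a carbon bearing one fluorine and one hydrogen. The two molecules are built alike: each has two cumulated double bonds ending in oxygen, and each has one group other than hydrogen on its terminal carbon, methyl in one and fluorine in the other. The atoms in play differ between the partners: from the methylketene come its two carbons C6 and C2, and from the fluoroketene come C3 and O9.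

In the reaction `C[CH:6]=[C:2]=O.FC=[C:3]=[O:9]>>C[C@@H:6]1[C:2](=O)[O:9]/[C:3]1=C\F`, C6-C3 forms, C2-O9 forms, C6-C2 drops to a single bond and C3-O9 drops to a single bond. Nothing leaves: every atom of both molecules is present in the product.

The product `C[C@@H:6]1[C:2](=O)[O:9]/[C:3]1=C\F` is a cyclic ester. Its ring is four-membered. Going round it, one meets C6, C2, O9 and C3. C2 keeps its own oxygen as a carbonyl group outside the ring, while O9 is now the ring oxygen. The methyl group and the hydrogen stay on C6, which now lies between C2 and C3 as a saturated ring carbon and a stereocentre. The fluorine-bearing carbon stands outside the ring, still joined to C3 by a double bond, and it keeps its fluorine and its hydrogen.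

For this reaction's class there is a card, counted over 47 reactions that we computed ourselves; as drawn, each is a [2+2] cycloaddition of two ketenes to a 4-alkylidene beta-lactone (the diketene type), and each has a path that joins its two ends; all of them pair two ketenes with at most one group each, and have a halogen as their varied group. At ωB97M-V/def2-TZVP//B3LYP-D3(BJ)/def2-SVP in the gas phase, all energies are electronic; a barrier counts from the separated molecules. Eight of ten barriers of the card lie between 9.3 kcal/mol and 18.6 kcal/mol; the median is 13.7 kcal/mol. Tried on its own members, each left out in turn, the median of the others misses the calculated barrier by 2.9 kcal/mol on the mean; 40% of these estimates lie within two kcal/mol. Left out in its turn, this reaction is given 13.8 kcal/mol. The barrier from the calculation itself is 8.5 kcal/mol. This barrier lies under the lower end of the span in which eight of ten of the card's barriers lie. The estimate came out 5.3 kcal/mol too high, a miss larger than the card's mean error of 2.9 kcal/mol. At the saddle point, for C6-C3 eight of ten of the card's reactions have 1.64 Å to 1.92 Å, the card estimates 1.79 Å, and the calculation gives 1.64 Å; for C2-O9 eight of ten of the card's reactions have 2.35 Å to 2.60 Å, the card estimates 2.44 Å, and the calculation gives 2.48 Å. The saddle point is central, judged by how far the bond changes have come.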